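Notes to self: forecast first, calculation second. The forecaster could see the drawn structures, the bonds that change, the level and the medium, and it could see no number from the calculation. The step as drawn is `COC[C:5]1=[CH:2][CH:8]=[CH:1][C@H:3]1[B:9](OC)OC>>COC[C:5]1=[CH:3][C@H:1]([B:9](OC)OC)[CH:8]=[CH:2]1`. As drawn, from left to right, this step is a [1,5]-sigmatropic shift of a boryl group around a cyclopentadiene ring.

Reading the structures. The ring has five carbons. In the reactant, C3 is the saturated ring carbon and holds B9, which bears two methoxy groups. C5 carries the methoxymethyl group, and C5-C2 and C8-C1 are the drawn double bonds. B9-C1 forms and B9-C3 breaks. C3-C5 rises to a double bond, and so does C8-C2. C1-C8 drops to a single bond, and so does C2-C5.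

The forecaster pictured boron sliding from C3 to C1 and bridging the two carbons in the transition state, using its empty p orbital. It reasoned that the oxygen lone pairs of the methoxy groups would donate into that orbital and blunt the Lewis acidity of boron. It concluded that the bridging interaction would be weaker and that the barrier would be raised relative to a dialkylboryl group. The barrier was expected to stay clear of the very low values of more electrophilic boranes. The forecaster expected a central transition state. Both boron-carbon contacts there should be stretched relative to a normal boron-carbon single bond. The breaking B9-C3 should be a little shorter than the forming B9-C1.

Now the calculation, starting with the energy. Energies are given in electronic energy at B3LYP-D3(BJ)/def2-TZVP//B3LYP-D3(BJ)/def2-SVP in the gas phase, unless something else is named, and a barrier is counted from the reactant at its lowest located minimum. How high is the climb? On the geometries optimised at B3LYP-D3(BJ)/def2-SVP, the saddle point's and those of the minima on both sides, the barrier in electronic energy above the reactant at its lowest located minimum in the gas phase comes to 17.8 kcal/mol at B3LYP-D3(BJ)/def2-SVP, 18.2 kcal/mol at B3LYP/6-31G(d), 15.1 kcal/mol at M06-2X/6-31G(d), 17.7 kcal/mol at ωB97X-D/6-311+G(d,p) and 18.0 kcal/mol at B3LYP-D3(BJ)/def2-TZVP. The blind forecast of 22.0 kcal/mol for the barrier in electronic energy above the reactant at its lowest located minimum at B3LYP-D3(BJ)/def2-TZVP//B3LYP-D3(BJ)/def2-SVP in the gas phase lies 4.0 kcal/mol over the calculated value.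

Does a continuum medium touch that barrier? Going from the gas phase to the SMD (solvation model based on density) continuum model of toluene at B3LYP-D3(BJ)/def2-SVP, in electronic energy, moves the barrier, counted from the reactant at its lowest located minimum, by 0.9 kcal/mol, which counts as about the same. The polar case is next. Going from the gas phase to the SMD (solvation model based on density) continuum model of acetonitrile at B3LYP-D3(BJ)/def2-SVP, in electronic energy, lowers the barrier, counted from the reactant at its lowest located minimum, by 1.8 kcal/mol. For the whole step there is a reaction energy in electronic energy between the separate, relaxed molecules of the two sides at B3LYP-D3(BJ)/def2-TZVP//B3LYP-D3(BJ)/def2-SVP in the gas phase that comes to 2.6 kcal/mol.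

On to the saddle point, which has a single imaginary frequency of 409i cm-1. The breaking contact comes first: the path starts with B9-C3 measuring 1.61 Å at the reactant end of the path, and the saddle point has B9-C3 measuring 1.80 Å at the transition state. The forecast of 1.90 Å for B9-C3 is 0.10 Å longer than the calculated value and counts as a hit.

The partner contact shows B9-C1 measuring 1.81 Å. For this one, the forecast of 2.05 Å for B9-C1 is 0.24 Å longer than the calculated value. The path ends with B9-C1 measuring 1.60 Å at the product end of the path. Side by side, B9-C1 at the transition state, 1.81 Å, and B9-C3, 1.80 Å, are about the same.

How is the electron count shared out along the way? Bond orders are Wiberg bond orders in the IAO basis and charges are IAO charges, at B3LYP-D3(BJ)/def2-SVP. Boron has 0.50 e on B9 at the reactant end of the path and 0.51 e on B9 at the transition state. The ring carbon that starts out bonded to boron has -0.27 e on C3 at the reactant end of the path and -0.21 e on C3 at the transition state. Its neighbour, the one that receives boron, has -0.12 e on C1 at the reactant end of the path and -0.21 e on C1 at the transition state.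

The boron contacts at the saddle point show a B9-C1 bond order of 0.48 and a B9-C3 bond order of 0.49. Inside the ring the structure has a C3-C5 bond order of 1.28 and a C2-C5 bond order of 1.42. The remaining ring bonds show a C8-C2 bond order of 1.45 and a C1-C8 bond order of 1.31.

The motion over the saddle comes next. B9-C1 makes up 51% of the stretching of the two forming and breaking bonds in the imaginary mode, and B9-C3 makes up 49% of the stretching of the two forming and breaking bonds in the imaginary mode.

Then the question of how far the bonds have come. B9-C1 has made 54% of its change in bond order at the transition state, and B9-C3 has made 47% of its change in bond order. On average the two forming and breaking bonds stand at 50% of their change in bond order. On the look of the saddle point, the blind forecast that the transition state would be central holds: the saddle point is central.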